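`CC(=O)c1ccc(/[C:9]([CH:1]=[O:5])=[C:4](\C)[CH3:6])cc1`

Two bonds have to change partners here: H6-C6 has to break and H6-O5 has to form, and you can read both off the reaction as drawn, `CC(=O)c1ccc(/[C:9]([CH:1]=[O:5])=[C:4](\C)[CH3:6])cc1>>CC(=O)c1ccc(/[C:9](=[CH:1]/[OH:5])[C:4](C)=[CH2:6])cc1`. Where does H6 start? On C6, a methyl carbon attached to C4. Where does it end up? On O5, the oxygen of the aldehyde group on C1. Now trace the chain between them: C6, C4, C9, C1, O5. C4 carries a second methyl group, and C9 also carries a benzene ring with an acetyl group on it. Compare the two sides of the drawing and you see the double bonds move: C6-C4 rises to a double bond and C9-C1 rises to a double bond; C4-C9 drops to a single bond and C1-O5 drops to a single bond. The step drawn here, read from left to right, is a [1,5] sigmatropic shift of hydrogen from a methyl group, cis to the carbonyl group, to the oxygen of an enone or enal, giving a dienol.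

Where do the structures come from? The saddle point and the minima on both sides were optimised at B3LYP-D3(BJ)/def2-SVP, and every other level you meet here is a single point on those geometries. That leaves two open questions. How high is the barrier at each level, and how far does the number differ from one level to the next?

You need a convention before any energy: unless something else is named, an energy here is an electronic energy at B3LYP-D3(BJ)/def2-SVP in the gas phase, and a barrier is counted from the reactant at its lowest located minimum. Take the shifts before the barriers themselves. What does the first single-point level do? With B3LYP-D3(BJ)/def2-SVP as the reference, M06-2X/6-311+G(d,p)//B3LYP-D3(BJ)/def2-SVP gives a barrier, counted from the reactant at its lowest located minimum, that is 3.2 kcal/mol higher, in electronic energy in the gas phase. And the second? With B3LYP-D3(BJ)/def2-SVP as the reference, ωB97M-V/def2-TZVP//B3LYP-D3(BJ)/def2-SVP gives a barrier, counted from the reactant at its lowest located minimum, that is 3.3 kcal/mol higher, in electronic energy in the gas phase.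

What, then, are the barriers themselves? Level after level on the same structures (the saddle point and the minima on both sides, from B3LYP-D3(BJ)/def2-SVP), the barrier in electronic energy above the reactant at its lowest located minimum in the gas phase reads 25.2 kcal/mol at B3LYP-D3(BJ)/def2-SVP, 28.4 kcal/mol at M06-2X/6-311+G(d,p) and 28.5 kcal/mol at ωB97M-V/def2-TZVP.

Now look at the other end of the path, the dienol set against the carbonyl compound you began with. What is the reaction energy at each level? Starting from the geometry's own level, you have a 7.6 kcal/mol reaction energy at B3LYP-D3(BJ)/def2-SVP in the gas phase, in electronic energy, between the reactant and the product, each at its lowest located minimum. Next in the same order comes a 5.2 kcal/mol reaction energy at M06-2X/6-311+G(d,p)//B3LYP-D3(BJ)/def2-SVP in the gas phase, in electronic energy, between the reactant and the product, each at its lowest located minimum. Closing the series is a 6.6 kcal/mol reaction energy at ωB97M-V/def2-TZVP//B3LYP-D3(BJ)/def2-SVP in the gas phase, in electronic energy, between the reactant and the product, each at its lowest located minimum.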